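What can be read off the drawing before any number is asked for? The reactant `C[C:8]1=[N:3][C:9](C)=[CH:6][CH:1]1C` is a ring of five atoms: C1, C8, N3, C9 and C6. C1 is the only saturated ring carbon; it carries a methyl group and a hydrogen. C8 is drawn with a double bond to N3 and carries a methyl group. C9 sits on the other side of N3, is drawn with a double bond to C6 and carries the third methyl group. C6 bears a hydrogen and links back to C1.

The product `C[C-:8]=[N+:3]=[C:9](C)/[CH:6]=[CH:1]/C` is an open chain with a formal negative charge on C8 and a formal positive charge on N3. To get there, C1-C8 breaks. C1-C6 rises to a double bond. C9-C6 drops to a single bond. C9-N3 rises to a double bond.

What would one make of this without a calculation? The forecaster reasoned that opening a neutral ring to a chain with separated charges should cost much energy. It reasoned that the reverse closure would be almost free of a barrier, so the forward barrier should lie close above the product. The forecaster thought the three methyl groups would change that cost only slightly. The forecaster concluded that the transition state would be late. It pictured a single cleavage with the electrons shifting along with it, and it expected one stage with no intermediate.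

Two conventions have to be known before the path can be followed. On the counting of bonds, bond orders are Wiberg bond orders in the IAO basis. On the energies, barriers are counted from the minimum at the reactant end of the path; unless something else is named they are given in electronic energy, in the gas phase, at B3LYP-D3(BJ)/def2-SVP.

Where do the atoms of the breaking bond stand at the start of the stretch? The calculation gives this answer: 2% into the stretch of the path in which the bonds change, the electronic energy at B3LYP-D3(BJ)/def2-SVP in the gas phase stands at 22.6 kcal/mol above the minimum at the reactant end of the path; C1-C8 is 1.67 Å long (bond order 0.93).

The thing to watch next is the same pair of atoms, further along. According to the calculation, 49% into that stretch the energy stands at 51.7 kcal/mol; C1-C8 is 2.25 Å long (bond order 0.49).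

Where on this stretch does the top of the path lie? On the position: the blind forecast that the transition state would be late holds: judged by how far the bond changes have come, the transition state is late.

Does the path show any division? On its shape: the forecast that the path would run in one stage holds: along the path the bonds change in one stage.

How high is the top? The calculation gives a 53.7 kcal/mol barrier in electronic energy above the minimum at the reactant end of the path at B3LYP-D3(BJ)/def2-SVP in the gas phase. On the same geometries, the second level gives a 60.7 kcal/mol barrier in electronic energy above the minimum at the reactant end of the path at ωB97M-V/def2-TZVP//B3LYP-D3(BJ)/def2-SVP in the gas phase. On the height: the blind forecast of 42.0 kcal/mol for the barrier in electronic energy above the minimum at the reactant end of the path at B3LYP-D3(BJ)/def2-SVP in the gas phase came out 11.7 kcal/mol too low.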